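What sits on the reacting atoms can be read from the drawing: `CCC(=O)[C@H:2]1[CH:9]=[C:7](C(F)(F)F)[O:3]1>>CCC(=O)/[CH:2]=[CH:9]/[C:7](C(F)(F)F)=[O:3]`.

The step drawn here, read from left to right, is a four-electron ring opening of a 2H-oxete.

Which groups stand on the reactant? It holds a four-membered ring with one oxygen atom. The ring atoms run C2, C9, C7, O3 and back to C2, with a double bond between C9 and C7. C2 carries a hydrogen and a propanoyl group, whose carbonyl carbon is bonded directly to C2, and it is drawn as a stereocentre. C9 carries a hydrogen. C7 carries a trifluoromethyl group.

Which bonds change? O3-C2 breaks. O3-C7 rises to a double bond, which makes C7 a ketone carbon. C9-C2 rises to a double bond. C7-C9 drops to a single bond.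

What does the product look like? It is an open chain with two ketone groups, one on each end of the C9-C2 double bond. The propanoyl group stands on C2, and the trifluoroacetyl group, made up of C7, O3 and the trifluoromethyl group, stands on C9. The drawing places these two groups trans across that double bond.

The barriers told here are electronic energies, all at B3LYP-D3(BJ)/def2-SVP; the geometries are those optimised in the gas phase, and a solvent model enters by single-point energies on them; a barrier is counted from the reactant at its lowest located minimum. For this step the calculation gives a barrier of 26.0 kcal/mol in the gas phase and of 25.2 kcal/mol in a conductor-like polarizable continuum model of acetonitrile: a change of -0.8 kcal/mol. Taking the 318 counted steps of the class together, the same change of medium shifts the barrier by -1.7 kcal/mol in the median, and by -2.4 kcal/mol to -0.8 kcal/mol in eight of ten; this step, itself counted, lies at the upper edge of that span. If a further step of this class is in question, the class's rule gives that step's barrier in the conductor-like model of acetonitrile as the one in the gas phase less 1.7 kcal/mol; the margin that goes with the estimate is 0.9 kcal/mol, the farthest that the span runs from its median; the margin speaks of the shift alone and leaves open whether the continuum model is right; with 0.9 kcal/mol of margin on 1.7 kcal/mol, eight cases of ten share the sign of the shift, while its size runs from -2.4 kcal/mol to -0.8 kcal/mol. Worked through for this step, 26.0 kcal/mol less 1.7 kcal/mol equals 24.3 kcal/mol; the calculation in the conductor-like model of acetonitrile gives 25.2 kcal/mol, so that 0.9 kcal/mol lies between the two, inside the margin; the barrier in the gas phase, left as it is, lies 0.8 kcal/mol from the value computed in the conductor-like model of acetonitrile: nearer than the rule's estimate.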